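Notes to self on the addition of `CC(=O)[N-:2][N+:6](C)=[CH2:1]` to `C[Se][CH:4]=[CH2:9]`. Start with the bookkeeping of bonds. C1-C9 forms, and N2-C4 forms. These are the only two new bonds, and no bond is broken outright. C1-N6 drops to a single bond, and C9-C4 drops to a single bond as well.

Now who is who. In the ylide-type partner, C1 is a methylene end, doubly bonded to N6, which carries a methyl group and the formal positive charge. N6 is bonded to N2, which carries the formal negative charge and the acetyl group. So the three atoms C1, N6, N2 sit in a row, with the two outer ones doing the bonding. In the other partner, C4 carries the methylselanyl group and C9 is the unsubstituted methylene end of the alkene. The pairing is fixed by the labels: methylene end to methylene end, and the acylated nitrogen to the selenium-bearing carbon.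

The product is `C[Se][C@@H:4]1[N:2](C(C)=O)[N:6](C)[CH2:1][CH2:9]1`. Its ring has five members, two of them adjacent nitrogens, and both formal charges are gone. C4 becomes a stereocentre there, with selenium and N2 on it. The transition state treated in these notes is the exo one.

Questions to carry along the path. Where in the stretch of bond changes does the transition state lie? Which of the two new bonds has come further there? Do the two close side by side, or one after the other? How high is the climb?

Conventions, so I don't mix things up later: what follows is electronic energy at B3LYP-D3(BJ)/def2-SVP in the gas phase wherever nothing else is named, with each barrier counted from the complex of the two partners. Also, by bond order is meant the Wiberg bond order in the IAO basis.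

Go to the top of the profile and look at the two gaps, carbon to carbon and nitrogen to carbon. In the calculation, 35% into the stretch of the path in which the bonds change, the electronic energy at B3LYP-D3(BJ)/def2-SVP in the gas phase stands at 10.5 kcal/mol above the complex of the two partners; C1-C9 is 2.13 Å long (bond order 0.40), N2-C4 is 2.45 Å long (0.21). For its place on the path, the transition state comes at 35% of the stretch of the path in which the bonds change. The two contacts there can be set against each other directly: at the transition state, N2-C4 is less advanced than C1-C9.

The height itself, then. The path's own top corresponds to a barrier in electronic energy above the complex of the two partners at B3LYP-D3(BJ)/def2-SVP in the gas phase that comes to 10.5 kcal/mol. A single-point energy on the same geometry yields a barrier in electronic energy above the complex of the two partners at ωB97M-V/def2-TZVP//B3LYP-D3(BJ)/def2-SVP in the gas phase that comes to 14.4 kcal/mol. Keep both values, each tied to its own method.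

Next thing to check is the product end. What is left to do for the ring, and where does the energy stand relative to the complex? Look again at the same two distances and their bond orders. Computed for that end, 98% into the stretch of the path in which the bonds change, the electronic energy at B3LYP-D3(BJ)/def2-SVP in the gas phase stands at 24.7 kcal/mol below the complex of the two partners; C1-C9 is 1.54 Å long (bond order 0.98), N2-C4 is 1.58 Å long (0.92).

Last question is the sequence over the whole stretch, and the answer to note down is that along the path N2-C4 lags behind C1-C9.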